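`C[N:6]=[N+:4]=[N-:5].Clc1ccc([C:3]#[CH:7])cc1>>C[n:6]1[n:4][n:5][cH:7][c:3]1-c1ccc(Cl)cc1`

`C=C[N:6]=[N+:4]=[N-:5].Clc1ccc([C:3]#[CH:7])cc1>>C=C[n:6]1[n:4][n:5][cH:7][c:3]1-c1ccc(Cl)cc1`

As drawn, from left to right, either reaction is a 1,3-dipolar cycloaddition of an azide to an alkyne.

The alkyne partner is the same in the methyl member and the vinyl member: a terminal alkyne whose C3 carries a para-chlorophenyl ring and whose C7 carries a hydrogen. The azide partner in both is a chain of three nitrogen atoms, N6, N4 and N5, with a formal positive charge on the middle atom N4 and a formal negative charge on the terminal atom N5. In both reactions two bonds form, N6-C3 and N5-C7, and no bond breaks. The C3-C7 link of the alkyne and the N4-N5 link of the azide remain as bonds of the new ring. The one group that is changed stands on N6: a methyl group in the methyl member, and in the vinyl member a vinyl group, two carbons joined by a double bond. This group is thus bonded directly to an atom that takes on a new bond, and its own bonds are drawn alike on both sides. Each product is a triazole, with five atoms in its ring. The ring runs N6, N4, N5, C7, C3, so the group on N6 and the chlorophenyl ring on C3 stand on neighbouring ring atoms, and C7 keeps its hydrogen.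

Both members' barriers are counted from the separated molecules; both levels are asked on one set of geometries, optimised at B3LYP-D3(BJ)/def2-SVP; a gap is called only where it is larger than 1.0 kcal/mol; all barriers here are electronic energies in the gas phase. The methyl member's barrier stands at 21.5 kcal/mol and the vinyl member's at 22.7 kcal/mol at M06-2X/def2-TZVP; between the two lies a gap of 1.2 kcal/mol, the methyl member being the lower. The barriers at ωB97M-V/def2-TZVP are 19.0 kcal/mol for the methyl member and 20.0 kcal/mol for the vinyl member: 1.0 kcal/mol apart, and so too close to call. Set against M06-2X/def2-TZVP, ωB97M-V/def2-TZVP moves the methyl member's barrier by -2.5 kcal/mol and the vinyl member's by -2.7 kcal/mol; the gap between the two, counted as the vinyl member's barrier less the methyl member's, changes from +1.2 kcal/mol to +1.0 kcal/mol, by 0.2 kcal/mol. With 420 pairs of 327 reactions of this class counted, 2.6 kcal/mol is the median size of a barrier's move and 0.1 kcal/mol that of a gap's; eight of ten gaps move by 0.3 kcal/mol or less; of the 229 pairs whose gap is called at M06-2X/def2-TZVP, the order is kept at ωB97M-V/def2-TZVP by 217, turned round by none and too close to call for 12; this pair is among those counted. Where a further pair of the class comes in, carry the gap over from M06-2X/def2-TZVP to ωB97M-V/def2-TZVP unchanged and allow 0.3 kcal/mol, which covers eight cases of ten; a barrier by itself moves by 2.6 kcal/mol in the median, at least twice as far as a gap (0.1 kcal/mol); these numbers are on the change of level alone, not on how true either level is. This pair's gap moves by 0.2 kcal/mol, within the 0.3 kcal/mol that eight of ten keep; the order of the two is called at M06-2X/def2-TZVP and too close to call at ωB97M-V/def2-TZVP.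

How often such an estimate holds was counted on some computed cases of the class; for further cases it may hold less often.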